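`CCO[C@@:7](C)([CH2:3][CH:6]=[CH2:2])[CH:5]=[CH2:8]`

On C7 of the drawn reaction, `CCO[C@@:7](C)([CH2:3][CH:6]=[CH2:2])[CH:5]=[CH2:8]>>CCO/[C:7](C)=[CH:5]\[CH2:8][CH2:2][CH:6]=[CH2:3]`, sit four different groups: an ethoxy group, a methyl group, a vinyl group made of C5 and C8, and an allyl group made of C3, C6 and C2. C7 carries no hydrogen, and with four different groups it is a stereocentre in the reactant. C3 is a methylene group next to C7, and C6 is the alkene carbon on C3. C2 is the terminal methylene of that alkene. On the other side of C7, C5 is the alkene carbon next to it, and C8 is the terminal methylene of the vinyl group.

Now read along the carbons in the order C2, C6, C3, C7, C5, C8. This is a chain of six carbons with a double bond at each end and the single bond C3-C7 in the middle. Its two ends are C2 and C8. Neither drawn structure holds a ring, and reactant and product are isomers.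

In the step, C2-C8 forms and C3-C7 breaks. C6-C3 rises to a double bond, and so does C7-C5. C2-C6 drops to a single bond, and so does C5-C8. In the product, the ethoxy and methyl groups stay on C7, which is now an alkene carbon of an enol ether, so the stereocentre is gone. As drawn, the ethoxy group and C8 stand on the same side of that double bond. C8 and C2 are now two adjacent methylene groups in the chain, and the chain ends in a terminal alkene made of C6 and C3. At the saddle point, the reacting atoms form a ring of six atoms in a chair.

Energies are electronic, at B3LYP-D3(BJ)/def2-SVP; the barrier is counted from the minimum at the reactant end of the path; each number in a solvent rests on single points at the gas-phase geometries and is set against the gas phase; 0.5 kcal/mol or less counts as about the same. The calculation gives this step a barrier of 29.2 kcal/mol in the gas phase. For acetonitrile, the conductor-like model raises the barrier by 0.3 kcal/mol; SMD lowers it by 0.2 kcal/mol: both count as about the same as in the gas phase. For toluene, the conductor-like model raises the barrier by 0.2 kcal/mol; SMD lowers it by 0.4 kcal/mol: both count as about the same as in the gas phase. Acetonitrile and toluene leave the barrier about where the other does, 0.1 kcal/mol apart, both in the conductor-like model. The charges are IAO charges. The labelled atoms are the six chain carbons as drawn, C2, C6, C3, C7, C5 and C8, and at them C2-C8 forms, C3-C7 breaks, C6-C3 and C7-C5 rise to double bonds, and C2-C6 and C5-C8 drop to single bonds. Signs aside, the labelled atoms bear about as much charge at the transition state as at the reactant end of the path. Of every 100 steps computed alike whose labelled atoms bear about as much charge, signs aside, at the transition state, acetonitrile in the conductor-like model lowers the barrier in 48, leaves it about the same in 35 and raises it in 17: this step is one of the 35 with about the same barrier; in SMD acetonitrile leaves this step's barrier about the same. For steps of this kind the more reliable ωB97M-V/def2-TZVP puts the gas-phase barrier about 7 kcal/mol higher than B3LYP-D3(BJ)/def2-SVP does, which would make it about 36 kcal/mol for this step.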